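How far apart do the two computed barriers of this step lie, and what should I allow for on a next step of its kind?

Let's read the groups off the drawing of the reaction: `CC[C:6](/[CH:3]=[N:5]/c1ccccc1F)=[N+:7]=[N-:1]>>CC[c:6]1[cH:3][n:5](-c2ccccc2F)[n:1][n:7]1`.

As drawn, from left to right, this step is a ring closure of an alpha-diazoimine to a 1,2,3-triazole.

C6 carries an ethyl group and the diazo group, in which N7 bears the formal positive charge and the terminal atom N1 the formal negative charge. C6 is also bonded to C3, a carbon with one hydrogen. C3 is double-bonded to the imine nitrogen N5, and N5 carries a phenyl ring with fluorine on the ring carbon next to the point of attachment. The open chain runs N1, N7, C6, C3, N5, and its two end atoms are unbonded in the reactant.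

The new bond is N5-N1, which closes a five-membered ring. C3-C6 gains double-bond character, and N5-C3 and C6-N7 each drop to a single bond. N5 is now a ring nitrogen bearing the aryl group, and the product has no formal charges.

Both barriers are electronic energies in the gas phase, counted from the minimum at the reactant end of the path, on geometries from B3LYP-D3(BJ)/def2-SVP.

This step's barrier is 6.1 kcal/mol at B3LYP-D3(BJ)/def2-SVP and 8.6 kcal/mol at ωB97M-V/def2-TZVP: it moves by +2.5 kcal/mol.

In its class the 39 steps computed alike have a median move of +2.3 kcal/mol; eight of ten are found in the span from +2.0 kcal/mol to +2.3 kcal/mol: this step lies over the upper end of that span.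

The class's median added to the barrier at B3LYP-D3(BJ)/def2-SVP estimates the barrier at ωB97M-V/def2-TZVP for a next step computed alike, 0.3 kcal/mol being the allowance: the sum lay that near in eight of ten or more of the steps counted.

Left as they are, this step's two barriers are 2.5 kcal/mol apart; the sum with the median is 8.4 kcal/mol, 0.2 kcal/mol the distance left: within the allowance; the allowance is the longer of the span's two sides from the median, so a step beyond the end nearer the median can still lie within the allowance.

None of the 39 steps counted is this step.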